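How far along its path does the saddle point of this step lie, and where does that stand among steps of its kind?

Let us begin at the reactant end of the path, before any bond has started to change, with the reaction as drawn: `c1cc([C:9]2=[CH:5][C@@H:3]3O[C@H:8]2[CH:1]=[CH:4]3)co1>>o1[cH:8][cH:1][cH:4][cH:3]1.c1cc([C:9]#[CH:5])co1`. The step drawn here, read from left to right, is a retro-Diels-Alder loss of an alkyne from a 7-oxanorbornadiene to a furan.

Take the left side atom by atom. The reactant is a bicycle with an oxygen bridge. C3 and C8 are the two bridgehead carbons, and each carries that oxygen and one hydrogen. Two carbon bridges run between them. One is made of C4 and C1, joined by a double bond, with C4 attached to C3 and C1 attached to C8. The other is made of C5 and C9, also joined by a double bond, with C5 attached to C3 and C9 attached to C8. The drawn bicycle therefore contains a six-membered carbon ring and two five-membered rings that share the oxygen.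

Now look at what sits on those atoms. C1, C4 and C5 each have one hydrogen as their only substituent. C9 is the one substituted carbon of the two bridges: it bears a furan ring, attached through a ring carbon that is one atom removed from that ring's oxygen. This furan ring appears unchanged on the right side of the reaction.

Next read the changes. Two bonds break, C8-C9 and C3-C5, and no new bond forms between separate atoms. Each breaking bond joins a bridgehead carbon to the bridge that carries the furan ring: C8-C9 ends at the substituted carbon, and C3-C5 ends at the carbon with the hydrogen. That cuts the C5 and C9 bridge out of the bicycle, and C5-C9 rises to a triple bond. The product is an alkyne with a hydrogen on C5 and the furan ring on C9. In the five-membered ring that remains, C8-C1 and C4-C3 each rise to a double bond, and C1-C4 drops to a single bond. The oxygen keeps its carbon-oxygen bonds to C3 and C8, and this ring is the unsubstituted furan on the right.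

The path was followed from the saddle point down to both of these ends.

Counted from the minimum at the reactant end of the path, the energies are electronic, at B3LYP-D3(BJ)/def2-SVP in the gas phase; how far a bond has come is measured by the share made of its change in Wiberg bond order from end to end of the path. 35.7 kcal/mol is the barrier, +6.8 kcal/mol the reaction energy. At the saddle point C8-C9 measures 2.28 Å (bond order 0.33) and C3-C5 measures 2.03 Å (bond order 0.46). At the saddle point the two breaking bonds have come 59% of their way on the mean; its class, 90 steps computed alike, has a median of 60%, with eight of ten from 59% to 62%: this step lies at the lower edge of that span. These steps split at their median reaction energy, +11.2 kcal/mol: the less uphill half has its saddle points at a median of 60%, the other half at 61%: in this class the two halves do not part clearly; this step is of the less uphill half. The 87 classes computed alike, cut in three by their median reaction energies: in the most downhill third (-107.9 kcal/mol to -31.5 kcal/mol) the classes' saddle points lie at a median of 27%, in the middle third at 39%, in the third at the uphill end (-9.5 kcal/mol to +39.7 kcal/mol) at 51%; this step's class, at +11.2 kcal/mol, is of the last third; for related steps textbooks know this direction, the more downhill the earlier the saddle point, as the Hammond postulate.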